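Bonds first, in this step: `C=C(C)[C@H]1Cc2cc([C:1](C)=[O:4])c(OC)cc2O1.[RuH:3]<-1<-2<-3<-4<-5<-6(<-[cH]7[c]5([cH]1[c]2(C)[cH]3[c]47C)C)[O]CC[NH:5]6C>>C=C(C)[C@H]1Cc2cc([C@@H:1](C)[OH:4])c(OC)cc2O1.[Ru:3]<-1<-2<-3<-4<-56(<-[c]7([cH]1[c]2([cH]5[c]3([cH]74)C)C)C)[O]CC[N:5]6C`. By the drawing, C1-H3 and O4-H5 form, and Ru3-H3 and N5-H5 break. The step is the reduction of a carbonyl group by a ruthenium hydride and the amine bound beside it. Arrows mark atoms through which ligands lend electrons to the metal, and neighbouring carbons with arrows are held side-on as one unit. At the start Ru3 bears mesitylene and an amino alkoxide. On the drawing, H3 sits on Ru3, H5 sits on N5, and O4 is the carbonyl oxygen on C1, which also carries a methyl group and the aromatic ring. The amino alkoxide closes a five-membered ring with Ru3 through its oxygen and N5. Both energies and geometries stem from OrbMol v2 (a neural network potential). At the start and at the end the two drawn molecules lie together as one complex. In the arrangement computed, the aromatic ring on C1 points away from the ring ligand of Ru3.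

The forecaster had the drawing, the kind of step, the method and a note on the starting form, but no number. The forecaster reasoned that the hydride H3 and the acidic proton H5 formed a matched pair gripping the carbonyl from both sides, with O4 already accepting a hydrogen bond from H5 in the first minimum. It judged that the electron-rich mesitylene and the anionic alkoxide made H3 strongly hydridic, which lowered the barrier, while the ortho methoxy group fed electrons into the carbonyl and raised it a little. It also reasoned that the aryl group gave up an attractive contact with the mesitylene. It expected an asynchronous, moderately late saddle point, with the hydride leading and the proton following downhill. It pictured C1-H3 still well stretched and Ru3-H3 only a little past a normal metal hydride bond. For the overall energy, it weighed the lost pi bond and aryl conjugation against the new carbon-hydrogen and oxygen-hydrogen bonds, donation from the amide nitrogen and hydrogen bonding by the alcohol, and it expected a near balance, slightly uphill.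

OrbMol v2 was fitted to ωB97M-V/def2-TZVPD, and a small network taught at this level on similar steps corrected the electronic energies. Now for what the calculation found. The measure is gas-phase electronic energy, from the first minimum. The calculation put a saddle point 17.0 kcal/mol above the start. The start is one located arrangement of the partners, in one conformer, which need not be the lowest. Counted from the start, the final form is 1.6 kcal/mol higher. That leaves 15.4 kcal/mol for the reverse step. Electronic energies include no zero-point energy, and a hydrogen moves in this step.

Geometry next. At the transition state the hydride lies nearer to carbon than to the metal but still bridges both, and the proton is on the move. C1-H3 is 1.22 Å at the saddle, and Ru3-H3 measures 1.93 Å at the transition state. At the transition state O4-H5 is 1.42 Å, and at the transition state N5-H5 reads 1.13 Å. O4-C1 stands at 1.33 Å in the transition state, and Ru3-N5 is 2.12 Å at the saddle. The angle Ru3-H3-C1 measures 151° at the transition state, and the angle N5-H5-O4 is 166° at the saddle point. No bond lengths are given for the start and the end, as too few were checked. A stop on the way, at an ion pair in which only the hydride has moved, is not ruled out by this method, and it would mean a second saddle point.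

Now the scorecard, item by item. The forecast of 9.0 kcal/mol for the barrier lay 8.0 kcal/mol too low. The guess for end minus start, 3.0 kcal/mol, turned out 1.4 kcal/mol too high. The forecast of 1.58 Å for C1-H3 in the transition state came out 0.36 Å too long. The forecast of 1.72 Å for Ru3-H3 in the transition state ended up 0.21 Å too short.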